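Start with the groups on and next to the reacting atoms, as you can read them off this reaction: `C[C:7]1=[C:5](c2ccccc2F)[O:6][C:2](=[O:3])[C:4]1=[O:9]>>C[C:7]([C:5](c1ccccc1F)=[O:6])=[C:4]=[O:9].[C-:2]#[O+:3]`. The step drawn here, read from left to right, is a loss of carbon monoxide from a furan-2,3-dione to an alpha-oxoketene.

What do you see in the reactant `C[C:7]1=[C:5](c2ccccc2F)[O:6][C:2](=[O:3])[C:4]1=[O:9]`? Its ring has five atoms, in the order C7, C5, O6, C2, C4. C7 carries a methyl group, and C5 carries a phenyl ring with fluorine on the carbon ortho to the point of attachment. C2 and C4 each bear a carbonyl oxygen, O3 on C2 and O9 on C4. Which bonds must break? There are two, O6-C2 and C2-C4, and both are bonds of C2. C2 parts from the ring with O3 still attached, and this pair is the carbon monoxide `[C-:2]#[O+:3]`, drawn with a minus charge on C2 and a plus charge on O3. The C2-O3 bond, a double bond in the reactant, is drawn as a triple bond there. And the other product, `C[C:7](=[C:4]=[O:9])[C:5](=[O:6])c1ccccc1F`? C7-C5 drops to a single bond and O6-C5 rises to a double bond, which makes C5 a ketone carbon bearing the fluorinated phenyl ring. C4-C7 rises to a double bond, and C4, with O9 on it, is the ketene carbon.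

No structure was relaxed in a solvent model: each such model acts on the gas-phase geometries as they are; barriers are told in electronic energy, at B3LYP-D3(BJ)/def2-SVP; each barrier stands above the reactant at its lowest located minimum. For this step a barrier of 36.9 kcal/mol in a conductor-like polarizable continuum model of acetonitrile stands beside one of 38.3 kcal/mol in the SMD (solvation model based on density) continuum model of acetonitrile: the change of model shifts the barrier by +1.4 kcal/mol. Looking at all 368 counted steps of this class, a median shift of +1.2 kcal/mol is found, and a span of +0.9 kcal/mol to +1.5 kcal/mol for eight of ten; this step is one of the counted; it lies within that span. If a further step of this class is in question, the estimate of the barrier in the SMD model of acetonitrile is the value in the conductor-like model of acetonitrile plus 1.2 kcal/mol, plus or minus 0.3 kcal/mol, the span's greatest distance from the median; the margin is as wide as the shift scatters in the class and says nothing of a model's accuracy. For the step at hand, 36.9 kcal/mol plus 1.2 kcal/mol gives 38.1 kcal/mol, beside 38.3 kcal/mol computed in the SMD model of acetonitrile; the gap, 0.2 kcal/mol, lies inside the margin; the barrier in the conductor-like model of acetonitrile, left as it is, lies 1.4 kcal/mol from the value computed in the SMD model of acetonitrile.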